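Notes to self on this ring opening. The step as drawn: `C1CC([C@H:11]2[c:4]3[cH:3][cH:2][cH:1][cH:5][c:9]3[CH2:10]2)C1>>C1CC(/[CH:11]=[c:4]2\[cH:3][cH:2][cH:1][cH:5][c:9]2=[CH2:10])C1`. On the left, C11 carries one hydrogen and the cyclobutyl group, and it is a stereocentre. Its neighbour C10 is a plain methylene with two hydrogens. C3, C2, C1 and C5 each carry one hydrogen and nothing else. C10 and C11 bridge C9 and C4, two adjacent carbons of a benzene ring, and this closes a four-membered ring of C4, C9, C10 and C11 fused to the six-membered ring. The cyclobutyl group is a second four-membered ring, and none of its bonds is touched in this step.

Now read across to the right side. C10-C11 breaks. It is the one bond that breaks, and no bond forms, so reactant and product are isomers. The fused four-membered ring is gone, and what remains is one six-membered ring with a carbon group on each of two neighbouring ring atoms. No hydrogen moves: C10 ends as a terminal methylene, and C11 keeps its hydrogen and its cyclobutyl group.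

C10-C9 rises to a double bond, and C4-C11 rises to a double bond. Inside the ring, C4-C9 drops to a single bond, and C9-C5 drops to a single bond too. C1-C5 and C2-C3 gain double-bond character and are the two double bonds drawn in the ring of the product. The left side has three double bonds, all in the benzene ring, and the right side has four. Walk from C10 through C9, C5, C1, C2, C3 and C4 to C11, and double and single bonds alternate the whole way. C11 is a stereocentre no longer. The new double bond at C11 has a drawn geometry instead: the cyclobutyl group and C3 stand on the same side of C4-C11.

So what does breaking C10-C11 cost?

Each number in a solvent rests on single points at the gas-phase geometries, in electronic energy at B3LYP-D3(BJ)/def2-SVP, and is set against the gas phase; the barrier is counted from the minimum at the reactant end of the path; up to 0.5 kcal/mol counts as about the same. In the calculation, this ring opening has a barrier of 39.4 kcal/mol in the gas phase. For acetonitrile, the conductor-like model lowers the barrier by 0.4 kcal/mol; SMD raises it by 0.2 kcal/mol: both count as about the same as in the gas phase. For toluene, the conductor-like model lowers the barrier by 0.2 kcal/mol; SMD raises it by 0.5 kcal/mol: both count as about the same as in the gas phase. In the conductor-like model the barrier comes out about the same in acetonitrile and in toluene: 0.2 kcal/mol apart. Charges are IAO charges. The labelled atoms are the ring carbons C1, C2, C3, C4, C5 and C9, the methylene carbon C10 and C11 with its cyclobutyl group; at them C10-C11 breaks, C10-C9 and C4-C11 rise to double bonds, C4-C9 and C9-C5 drop to single bonds, and C1-C5 and C2-C3 gain double-bond character. At the transition state the labelled atoms bear about as much charge, signs aside, as at the reactant end of the path. Take 100 steps computed alike whose labelled atoms bear about as much charge, signs aside, at the transition state: acetonitrile in the conductor-like model lowers the barrier in 51 of them, leaves it about the same in 33 and raises it in 16; this step is among the 33 with about the same barrier; in SMD acetonitrile leaves this step's barrier about the same.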